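All the forecaster could see were the structures, the bonds that change, the level, the medium and the question; it could see no number from the calculation. The step on the page is `CC[C:5](=O)[O:3]/[CH:8]=[N:6]/c1ccc([N+](=O)[O-])cc1>>CC[C:5](=O)[N:6](c1ccc([N+](=O)[O-])cc1)[CH:8]=[O:3]`. On the left, a propanoyl group is bonded through O3 to C8, and C8 carries a double bond to N6, which bears the para-nitrophenyl ring. On the right, the propanoyl carbon C5 is bonded to N6, which keeps its ring, and C8 and O3 make up a formyl group on that same nitrogen. N6-C5 forms and O3-C5 breaks. C8-O3 rises to a double bond and C8-N6 drops to a single bond. Read as a drawing, C5 trades O3 for N6 as a neighbour, while C8 stays bonded to both.

The step drawn here, read from left to right, is a Mumm rearrangement.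

The forecaster pictured the lone pair on N6 attacking the carbonyl carbon C5. It pictured N6, C5, O3 and C8 closing a ring at the transition state, and it reasoned that this ring would make the shift costly. The forecaster argued that the para-nitrophenyl ring would drain electron density from N6 and leave it a reluctant attacker. It thought the ethyl group on the acyl carbon would be mildly donating and give the carbonyl no help in accepting the nitrogen. The forecaster concluded that these effects and the ring should push the barrier upward. For the transition state, one would expect C5 to become tetrahedral-like, with the incoming nitrogen and the departing oxygen at comparable partial-bond distances. The forecaster guessed a length for N6-C5 and for O3-C5 that would leave each bond past its equilibrium value. It reasoned that the ring would force both distances to be intermediate, and it judged the transition state central.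

Now to the energies, and first the yardstick for them. Energies are given in electronic energy at ωB97M-V/def2-TZVP//B3LYP-D3(BJ)/def2-SVP in the gas phase and a barrier is counted from the reactant at its lowest located minimum, unless something else is named. Across the whole step, the calculation gives a reaction energy of -9.9 kcal/mol between the reactant and the product, each at its lowest located minimum, in electronic energy at ωB97M-V/def2-TZVP//B3LYP-D3(BJ)/def2-SVP in the gas phase.

Next comes the climb that a chemist planning this step asks about. The barrier in electronic energy above the reactant at its lowest located minimum in the gas phase, always with the saddle point and the minima on both sides as optimised at B3LYP-D3(BJ)/def2-SVP, comes to 22.0 kcal/mol at B3LYP-D3(BJ)/def2-SVP, 24.5 kcal/mol at B3LYP/6-31G(d), 21.4 kcal/mol at B3LYP-D3(BJ)/def2-TZVP, 27.4 kcal/mol at M06-2X/def2-TZVP and 24.8 kcal/mol at ωB97M-V/def2-TZVP. The blind forecast of 32.0 kcal/mol for the barrier in electronic energy above the reactant at its lowest located minimum at ωB97M-V/def2-TZVP//B3LYP-D3(BJ)/def2-SVP in the gas phase was 7.2 kcal/mol too high.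

The geometry of the top of the climb comes next, starting with the bond being made. The new bond ends up with an N6-C5 distance of 1.44 Å at the product end of the path. On the way there, the optimised structure has an N6-C5 distance of 1.96 Å at the transition state. The forecast of 1.80 Å for N6-C5 was 0.16 Å too short.

The bond being given up starts from an O3-C5 distance of 1.42 Å at the reactant end of the path. The optimised structure then shows an O3-C5 distance of 1.86 Å at the transition state. The forecast of 1.72 Å for O3-C5 was 0.14 Å too short, which counts as a hit.

How far have the bonds come on the way over? By bond order is meant the Wiberg bond order in the IAO basis, by charge the IAO charge, at B3LYP-D3(BJ)/def2-SVP. The structure at the top carries N6-C5 with a bond order of 0.38 at the transition state, along with O3-C5 with a bond order of 0.40. Around C8 it has C8-O3 with a bond order of 1.42 and C8-N6 with a bond order of 1.48. The charges give another view of the atoms involved. For the oxygen, the calculation has O3 with a charge of -0.31 e at the reactant end of the path and O3 with a charge of -0.41 e at the transition state. For the carbon that changes partners, it has C5 with a charge of 0.53 e at the reactant end of the path and C5 with a charge of 0.50 e at the transition state. Measured against where each bond must finish, N6-C5 has covered 36% of the way to its product bond order, and O3-C5 has covered 56% of the way to its product bond order. The two forming and breaking bonds have made 46% of their change in bond order on average. The blind forecast that the transition state would be central holds: the saddle point is central.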